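Question: for the addition of `[CH2-]/[N+](C)=C\C#N` to `C=CC(=O)OC`, what does "the barrier" amount to in each kind of energy?

Start with the groups on the reacting atoms. In the first reactant, `C/[N+:5]([CH2-:4])=[CH:7]/C#N`, the positively charged N5 bears a methyl group and stands between two carbons. C4 is a bare methylene end with the formal negative charge, and C7 bears a cyano group. In the second reactant, `COC(=O)[CH:9]=[CH2:8]`, C8 is an unsubstituted methylene end and C9 bears the methyl ester group. C7-C9 forms and C4-C8 forms, and the product `COC(=O)[C@@H]1CCN(C)[C@@H]1C#N` holds a five-membered ring with the cyano and ester groups on neighbouring carbons. The calculated saddle point is the exo one, with the acrylate s-trans.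

The forecaster reasoned that the charged three-atom unit gives electrons and the ester-bearing alkene takes them, so that the frontier orbitals should lie close and the barrier should come out low. It reasoned that the cyano group on C7 would pull charge out of that unit and push the barrier up again. For the reaction energy the forecaster argued that two pi bonds would be traded for two strong sigma bonds in a ring that costs little, which should release much energy. It thought that the delocalisation given up in both partners would take some of that release away.

Before any number, the convention: energies are given in electronic energy at ωB97M-V/def2-TZVP//B3LYP-D3(BJ)/def2-SVP in the gas phase, unless something else is named, and a barrier is counted from the separated molecules. For this saddle point the calculation finds a barrier in electronic energy above the separated molecules at ωB97M-V/def2-TZVP//B3LYP-D3(BJ)/def2-SVP in the gas phase that comes to -1.2 kcal/mol. The blind forecast of 7.0 kcal/mol for the barrier in electronic energy above the separated molecules at ωB97M-V/def2-TZVP//B3LYP-D3(BJ)/def2-SVP in the gas phase lies 8.2 kcal/mol over the calculated value. On the energy of the whole step, the blind forecast of -47.0 kcal/mol for the reaction energy in electronic energy between the separate, relaxed molecules of the two sides at ωB97M-V/def2-TZVP//B3LYP-D3(BJ)/def2-SVP in the gas phase lies 16.3 kcal/mol over the calculated value.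

Now the other kinds of energy for the same saddle point, one after another. With zero-point energy included there is a barrier in electronic energy with zero-point energy above the separated molecules at ωB97M-V/def2-TZVP//B3LYP-D3(BJ)/def2-SVP in the gas phase that comes to 0.5 kcal/mol. The thermal terms lead to a barrier in enthalpy above the separated molecules at ωB97M-V/def2-TZVP//B3LYP-D3(BJ)/def2-SVP in the gas phase that comes to -0.2 kcal/mol. The step to free energy is next: going from electronic energy to free energy (harmonic, 1 atm) at B3LYP-D3(BJ)/def2-SVP in the gas phase raises the barrier, counted from the separated molecules, by 15.4 kcal/mol. At the home level this means a barrier in free energy (harmonic, 1 atm) above the separated molecules at ωB97M-V/def2-TZVP//B3LYP-D3(BJ)/def2-SVP in the gas phase that comes to 14.1 kcal/mol.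

The treatment of low modes after Grimme gives each vibration an entropy between that of a harmonic oscillator and that of a free rotor, closer to the rotor the softer the vibration, while zero-point energy and enthalpy stay harmonic. With it the computed result is a barrier in free energy (low modes after Grimme, 1 atm) above the separated molecules at ωB97M-V/def2-TZVP//B3LYP-D3(BJ)/def2-SVP in the gas phase that comes to 14.3 kcal/mol. Changing the standard state as well leaves a barrier in free energy (low modes after Grimme, 1 M) above the separated molecules at ωB97M-V/def2-TZVP//B3LYP-D3(BJ)/def2-SVP in the gas phase that comes to 12.4 kcal/mol.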